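Look at the groups on the reacting atoms in `O=[c:2]1[o:4][c:3](-c2ccccc2)[n:1][n:5]1-c1cccc(Cl)c1>>O=[C:2]=[O:4].Clc1cccc([N-:5][N+:1]#[C:3]c2ccccc2)c1`. As drawn, from left to right, this step is a loss of carbon dioxide from a 1,3,4-oxadiazol-2(3H)-one to a nitrile imine.

What do you see on the left? You see a five-membered ring that runs C2, O4, C3, N1, N5 and back to C2. C2 is the carbonyl carbon: it carries the exocyclic oxygen and stands between O4 and N5. C3 carries the phenyl group and is drawn with a double bond to N1. N1 has no substituent, and its neighbour on the other side is N5. N5 carries a phenyl ring with a chlorine meta to the nitrogen.

Which bonds must break? Two do, C3-O4 and N5-C2, and both belong to the ring. What does C2 take with it when it leaves? It takes O4 and the exocyclic oxygen. C2-O4 rises to a double bond, and C2 ends with a double bond to each oxygen in carbon dioxide.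

And the other product? It is an open chain: the phenyl group, then C3, N1 and N5, then the chlorinated ring. C3-N1 is drawn there as a triple bond. Now count the formal charges. The reactant as drawn has none, and the nitrile imine has a positive charge on N1 and a negative charge on N5.

The level is B3LYP-D3(BJ)/def2-SVP throughout, and the kind of energy is electronic; every barrier is taken from the reactant at its lowest located minimum; the geometries are those optimised in the gas phase, and a solvent model enters by single-point energies on them. For this step the calculation gives a barrier of 53.2 kcal/mol in the gas phase and of 50.8 kcal/mol in a conductor-like polarizable continuum model of acetonitrile, a shift of -2.4 kcal/mol with the change of medium. Among the steps counted for the class, 111 in all, the median of the shifts is -4.0 kcal/mol, and -5.4 kcal/mol to -2.7 kcal/mol is the span of eight in ten; this step belongs to those counted and lies above that span. For a further step that belongs to this class, the class's rule gives that step's barrier in the conductor-like model of acetonitrile as the one in the gas phase less 4.0 kcal/mol; the margin on that is 1.4 kcal/mol (so far does the span reach from its median); the margin is as wide as the shift scatters in the class and says nothing of a model's accuracy. With this step's own numbers the rule reads 53.2 kcal/mol less 4.0 kcal/mol, or 49.2 kcal/mol; computed in the conductor-like model of acetonitrile, the barrier is 50.8 kcal/mol; the two lie 1.6 kcal/mol apart, outside the margin; with nothing taken off the gap would be 2.4 kcal/mol.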